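`CC[S@@:7](=O)CC#N.FC(F)(F)[C:4](=[O:5])[O:8][OH:1]`

The sulfur atom S7 of the sulfoxide carries an ethyl group, a methylene group bearing a cyano group, and one oxygen. In the peracid, O1 carries H1 and is joined to O8. O8 in turn is joined to C4, and C4 also bears the carbonyl oxygen O5 and a trifluoromethyl group. The step as drawn is `CC[S@@:7](=O)CC#N.FC(F)(F)[C:4](=[O:5])[O:8][OH:1]>>CC[S:7](=O)(CC#N)=[O:1].FC(F)(F)[C:4]([OH:5])=[O:8]`. The step drawn here, read from left to right, is an oxidation of a sulfoxide to a sulfone by a peracid. The barrier is computed for the neutral sulfoxide and the neutral peracid in the gas phase, so it gives no rate, and this step alone does not show how a sulfoxide compares with its sulfide.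

Reading across the arrow, O1 ends on sulfur and H1 ends on O5. S7-O1 forms and H1-O5 forms, while O1-H1 and O1-O8 break. On the acid side, C4-O5 drops to a single bond and O8-C4 rises to a double bond. The product of the sulfur side then has two oxygens on S7, and the trifluoromethyl group stays on C4.

The saddle point and the minima on both sides were optimised at B3LYP-D3(BJ)/def2-SVP. Every other level is a single point on those geometries. How high is the barrier at the level of the geometry, and what do the other levels give for the same saddle point? How far does each of them lie from the geometry's own value?

What follows is electronic energy at B3LYP-D3(BJ)/def2-SVP in the gas phase, with each barrier counted from the separated molecules, wherever nothing else is named. For the optimised saddle point, the calculation finds a 3.9 kcal/mol barrier in electronic energy above the separated molecules at B3LYP-D3(BJ)/def2-SVP in the gas phase. The first single point gives a 4.0 kcal/mol barrier in electronic energy above the separated molecules at B3LYP-D3(BJ)/def2-TZVP//B3LYP-D3(BJ)/def2-SVP in the gas phase. The second gives a 7.2 kcal/mol barrier in electronic energy above the separated molecules at PBE0-D3(BJ)/def2-SVP//B3LYP-D3(BJ)/def2-SVP in the gas phase. The third yields an 11.9 kcal/mol barrier in electronic energy above the separated molecules at ωB97X-D/6-311+G(d,p)//B3LYP-D3(BJ)/def2-SVP in the gas phase.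

The two ends of the step raise the same question, now for the sulfone and the acid against the sulfoxide and the peracid. The geometry's own level gives a reaction energy that comes to -54.6 kcal/mol in electronic energy between the separate, relaxed molecules of the two sides at B3LYP-D3(BJ)/def2-SVP in the gas phase. In the same order, the single points give a reaction energy that comes to -70.2 kcal/mol in electronic energy between the separate, relaxed molecules of the two sides at B3LYP-D3(BJ)/def2-TZVP//B3LYP-D3(BJ)/def2-SVP in the gas phase. Next comes a reaction energy that comes to -58.9 kcal/mol in electronic energy between the separate, relaxed molecules of the two sides at PBE0-D3(BJ)/def2-SVP//B3LYP-D3(BJ)/def2-SVP in the gas phase. The third single point gives a reaction energy that comes to -59.9 kcal/mol in electronic energy between the separate, relaxed molecules of the two sides at ωB97X-D/6-311+G(d,p)//B3LYP-D3(BJ)/def2-SVP in the gas phase.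

What remains is the shift of each barrier against the geometry's own level, in the same order. For the other basis set, in electronic energy in the gas phase, the change from B3LYP-D3(BJ)/def2-SVP to B3LYP-D3(BJ)/def2-TZVP//B3LYP-D3(BJ)/def2-SVP moves the barrier, counted from the separated molecules, by 0.1 kcal/mol: the two values count as about the same. For the other functional, in electronic energy in the gas phase, the change from B3LYP-D3(BJ)/def2-SVP to PBE0-D3(BJ)/def2-SVP//B3LYP-D3(BJ)/def2-SVP raises the barrier, counted from the separated molecules, by 3.3 kcal/mol. For the third single point, in electronic energy in the gas phase, the change from B3LYP-D3(BJ)/def2-SVP to ωB97X-D/6-311+G(d,p)//B3LYP-D3(BJ)/def2-SVP raises the barrier, counted from the separated molecules, by 8.0 kcal/mol.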